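Question: what does "the barrier" of the cycloaddition of `C=C(C)/C=C/Cl` with `C=CC(=O)NC` mean, and from which starting points and at which levels can it be quoted?

Start with the groups on the reacting atoms. In the diene `C[C:1](=[CH2:3])/[CH:2]=[CH:8]/Cl`, C1 bears a methyl group, C3 is an unsubstituted methylene end, C2 carries one hydrogen, and C8 carries the chlorine. In the alkene `CNC(=O)[CH:7]=[CH2:6]`, C7 bears the N-methylamide group and C6 is a methylene end. The product `CNC(=O)[C@@H:7]1[CH2:3][C:1](C)=[CH:2][C@@H:8](Cl)[CH2:6]1` joins the methylene end of the diene to the amide-bearing carbon, and the chlorine-bearing carbon to the methylene end of the alkene. C3-C7 forms and C8-C6 forms. C1-C2 rises to a double bond, while C3-C1, C2-C8 and C7-C6 each drop to a single bond. The reacting atoms form a ring of six atoms at the transition state, which is exo, with the diene s-cis.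

How high is the saddle point, and against what is it counted? A convention comes before any energy: unless something else is named, an energy here is an electronic energy at ωB97M-V/def2-TZVP on geometries from B3LYP-D3(BJ)/def2-SVP in the gas phase, and a barrier is counted from the separated molecules. With that convention, the calculation gives an 18.3 kcal/mol barrier in electronic energy above the separated molecules at ωB97M-V/def2-TZVP//B3LYP-D3(BJ)/def2-SVP in the gas phase.

What does the count give if it starts at the complex that the two molecules form on the way in? The same saddle point then stands for a 21.9 kcal/mol barrier in electronic energy above the complex of the two partners at ωB97M-V/def2-TZVP//B3LYP-D3(BJ)/def2-SVP in the gas phase. How far apart do the two zeros lie at the level of the geometries? There, counted from the complex of the two partners the barrier in electronic energy at B3LYP-D3(BJ)/def2-SVP in the gas phase is 5.4 kcal/mol higher than counted from the separated molecules. One caution: in a basis of this size each partner borrows the other's basis functions once the two are close, which lowers the complex and the transition state by a few kcal/mol against the separated molecules (basis-set superposition).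

What do other levels make of the same geometries? Side by side, the barrier in electronic energy above the separated molecules in the gas phase, always with the saddle point and the minima on both sides as optimised at B3LYP-D3(BJ)/def2-SVP, comes to 11.5 kcal/mol at B3LYP-D3(BJ)/def2-SVP, 15.7 kcal/mol at B3LYP-D3(BJ)/def2-TZVP, 15.7 kcal/mol at M06-2X/6-311+G(d,p), 15.7 kcal/mol at ωB97X-D/def2-SVP and 18.3 kcal/mol at ωB97M-V/def2-TZVP. Each can also be set against the geometry's own level. For the triple-zeta basis, in electronic energy in the gas phase, the change from B3LYP-D3(BJ)/def2-SVP to B3LYP-D3(BJ)/def2-TZVP//B3LYP-D3(BJ)/def2-SVP raises the barrier, counted from the separated molecules, by 4.2 kcal/mol. Next, in electronic energy in the gas phase, the change from B3LYP-D3(BJ)/def2-SVP to M06-2X/6-311+G(d,p)//B3LYP-D3(BJ)/def2-SVP raises the barrier, counted from the separated molecules, by 4.2 kcal/mol. Finally, in electronic energy in the gas phase, the change from B3LYP-D3(BJ)/def2-SVP to ωB97X-D/def2-SVP//B3LYP-D3(BJ)/def2-SVP raises the barrier, counted from the separated molecules, by 4.3 kcal/mol.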